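In `O=C(C(F)F)[N:8]=[S@@:3](c1ccccc1)[CH2:1][CH3:7]>>[CH2:7]=[CH2:1].O=C(C(F)F)[NH:8][S:3]c1ccccc1`, H7-N8 forms, H7-C7 breaks and C1-S3 breaks. The step drawn here, read from left to right, is a syn elimination of a sulfilimine over five centres, the nitrogen taking the beta hydrogen, giving an alkene and a sulfenamide.

What stands on the left of the arrow? You have one molecule, the sulfilimine. Its sulfur, S3, carries three groups: a phenyl ring, an ethyl group and N8. The ethyl group is bound to S3 through its methylene carbon, C1. Its methyl carbon is C7, which bears H7 and two other hydrogens. And what sits on N8? It has two neighbours, S3, drawn with a double bond, and the carbonyl carbon of a difluoroacetyl group. S3 is drawn as a stereocentre.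

What stands on the right? You now have two molecules. One is ethene, built from C7 and C1, each with two hydrogens. The other is the sulfenamide, in which N8 bears the difluoroacetyl group, the former H7 and S3, and S3 bears the phenyl ring.

Now follow the atoms. H7 passes from C7 to N8, and the two carbons of the ethyl group leave the sulfur. C7-C1 rises to a double bond. The sulfur-nitrogen bond is drawn double on the left and single on the right. What sits at S3 on the right? You find two neighbours, the phenyl ring and N8, and no stereo mark.

By reaction energy is meant the difference between the separate, relaxed molecules of the two sides; only the level of the energy changes: the geometries are those of B3LYP-D3(BJ)/def2-SVP; the energies are electronic, in the gas phase. At B3LYP-D3(BJ)/def2-SVP this step's reaction energy is 0.2 kcal/mol; at B3LYP-D3(BJ)/def2-TZVP it is 3.8 kcal/mol; the shift is +3.6 kcal/mol. Within the class, over 39 counted steps, the shift has a median of +3.2 kcal/mol, eight of ten from +2.1 kcal/mol to +4.9 kcal/mol; this step, one of those counted, lies inside that span. With a further step of this class in hand, add 3.2 kcal/mol to its reaction energy at B3LYP-D3(BJ)/def2-SVP to estimate the one at B3LYP-D3(BJ)/def2-TZVP; the margin is 1.7 kcal/mol, as far as that span reaches from the median; the margin tells how well the one level can stand in for the other in this class, not how accurate either is. Worked on this step, 0.2 kcal/mol plus 3.2 kcal/mol makes 3.4 kcal/mol; the value computed at B3LYP-D3(BJ)/def2-TZVP is 3.8 kcal/mol, 0.4 kcal/mol away, inside the margin.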